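In `Clc1ccc([C:8]#[N+:5][S-:4])cc1.C[C:1]#[CH:9]>>C[c:1]1[s:4][n:5][c:8](-c2ccc(Cl)cc2)[cH:9]1` two bonds have to be made, C8-C9 and S4-C1, and C8-N5 and C9-C1, both triple as drawn, have to give up bond order. The step drawn here, read from left to right, is a 1,3-dipolar cycloaddition of a nitrile sulfide to an alkyne.

The reactant on the left is a nitrile sulfide, a chain of three heavy atoms in which C8 is triple-bonded to N5 and N5 is singly bonded to S4. Formal charges are drawn on two of these atoms: plus on N5, minus on S4. S4 bears no further group; N5 is its one neighbour. C8 carries a benzene ring, and that ring holds a chlorine atom para to the carbon attached to C8. C8 has no hydrogen atom. The other reactant is propyne. Its triple bond runs between C1 and C9; C1 carries the methyl group, and C9 carries a hydrogen atom.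

The two ends of the nitrile sulfide are C8 and S4, and each alkyne carbon meets one of them: C9 goes to C8, and C1 goes to S4. The reaction as drawn thus has one orientation of the alkyne, in which the methyl-bearing carbon takes the sulfur and the hydrogen-bearing carbon takes the aryl-bearing carbon. No bond has to be broken outright, and every reacting atom keeps the group it bore at the start.

The product is an isothiazole, a five-membered ring with sulfur and nitrogen as neighbours. Read round this ring, the atoms run S4, N5, C8, C9, C1 and back to S4. The methyl group stands on C1, next to S4. The chlorophenyl group stands on C8, next to N5. C9 lies between C8 and C1 and keeps its hydrogen atom. C8-N5 and C9-C1, the triple bonds of the two reactants, are now ring bonds. The formal charges drawn on N5 and S4 are absent from the product, whose atoms bear none. What the drawn structures leave open is the position of the saddle point on the path between the two ends.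

Counted from the complex of the two partners, the energies are electronic, at B3LYP-D3(BJ)/def2-SVP in the gas phase; how far a bond has come is measured by the share made of its change in Wiberg bond order from end to end of the path. 13.8 kcal/mol is the barrier, -73.7 kcal/mol the reaction energy. The saddle point has C8-C9 at 2.25 Å (bond order 0.25) and S4-C1 at 2.84 Å (bond order 0.20). 19%: so far, on the mean, the two forming bonds have come at the saddle point; over 205 steps of the class, computed alike, the median is 18%, and the middle eight tenths run from 16% to 20%: this step lies at the upper edge of that span, within a point of its end. Halved at the median of their reaction energies, -75.4 kcal/mol, these steps show a median of 17% at the saddle points of the more downhill half and of 19% in the other half: in this class the bonds have come less far at the saddle points of the more downhill steps; this step is of the less downhill half. Beside two other classes computed alike, from the most downhill on, each with its median reaction energy and the median of how far the bonds have come at its saddle points: this step's own class, 205 steps: -75.4 kcal/mol, 18%; 434 steps of the kind a 1,3-dipolar cycloaddition of an azide to an alkene: -21.0 kcal/mol, 35%; 90 steps of the kind a retro-Diels-Alder loss of an alkyne from a 7-oxanorbornadiene to a furan: +11.2 kcal/mol, 60%. Within 2 points of the median of this step's class: there lie eight of ten or more of its steps, and so much a next step of the class has to allow for; less far the more downhill that next step is.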